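I start at the bond that turns, the single bond joining two aromatic rings. The step, each time, is the passage of two linked aromatic rings through a common plane. I draw the first case, `F[C:7]([F:11])([c:9]1nn(C)[c:6]([c:5]1-[c:10]1[c:1]([F:12])cc(c[cH:2]1)Cl)[NH:8]C(Cn1c(nc2c1cccc2)C(C)C)=O)[F:4]`, compound P. Here C5-C10 joins a five-membered ring with two adjacent nitrogens to a benzene ring. I draw the second, `C([NH:20][c:19]1[c:17](-[c:14]2[cH:16]c(cc[c:18]2[F:15])F)[c:21](nc2c1nccn2)[F:22])C(C)C`, compound Q. Here C17-C14 joins a benzene ring to a six-membered ring with one nitrogen, and that ring is fused to a second six-membered ring with two nitrogens. Both axes have a benzene ring on one side. The partner ring differs in size. The benzene edges look the same in both. The partner edges differ at C9 and C21. Both geometries and energies are those of OrbMol v2, which is a neural network potential.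

I take compound P first. Of the four atoms beside the axis of compound P, C9 bears a trifluoromethyl group, C6 bears a nitrogen substituent, C2 bears a hydrogen and C1 bears a fluorine. In the flat form of compound P C6 lines up with C2, and C9 with C1. I picture the rings swinging through their shared plane, each edge sweeping past its partner. The twist about C5-C10 of compound P is about 60° at the outset, 1° at the top and about 55° at the finish. The torsion C6-C5-C10-C1 of compound P is -179° at the top. What meets at the amide edge? Where C6 of compound P passes C2, the nearest approach is H8···H2 at 1.99 Å. I turn to the fluorine edge. Where C9 of compound P passes C1, F11···F12 closes to 2.50 Å at the top. C5-C10 of compound P goes from 1.47 Å at the outset to 1.49 Å at the top and to 1.47 Å at the finish. C9-C7 of compound P turns as well on the way, and the torsion C5-C9-C7-F4 of compound P measures 58° at the top. Gas-phase electronic energy is meant, counted from the starting form. I write down a barrier of 12.1 kcal/mol for compound P. One starting conformer of each molecule was followed. The end minus the start of compound P is 0.6 kcal/mol, too little to call one the lower.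

I go on to compound Q. Around C17-C14 of compound Q, C21 bears a fluorine, C19 bears a nitrogen substituent, C16 bears a hydrogen and C18 bears a fluorine. At the top C19 of compound Q faces C16 and C21 faces C18. At the top the angle between the two ring planes of compound Q comes to 4°; it is about 65° at the outset and about 65° at the finish. The dihedral angle C19-C17-C14-C18 of compound Q measures 175° at the top. What meets at the amine edge? Where C19 of compound Q passes C16, N20···H16 closes to 2.13 Å at the top. On the edge where C21 of compound Q faces C18, the closest contact at the top is F22···F15 at 2.34 Å. I check the axis and its angle as well. At the top C17-C14 of compound Q comes to 1.50 Å; it is 1.48 Å at the outset and 1.48 Å at the finish. At the top the angle C17-C14-C16 of compound Q comes to 119°; it is 120° at the outset and 122° at the finish. My page now holds an 18.8 kcal/mol barrier for compound Q. End minus start of compound Q is 0.4 kcal/mol, too little to call one the lower. The potential imitates ωB97M-V/def2-TZVPD.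

Which top costs more? The barrier of compound Q is 6.7 kcal/mol higher than that of compound P. I look past the axis now. Compound P carries a fused ring pair with an isopropyl group on its amide arm. Compound Q carries an isobutyl group on its amine nitrogen. These molecules differ in more than the groups next to the axis. I add one last line to my page. Each molecule has a single computed saddle point here, and more may exist.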